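Let us write the hydrogen member on the board: `[CH:5]#[N+:6][CH2-:8].COC[C:4]#[N:9]>>COC[C:4]1=[N:9][CH2:8][N:6]=[CH:5]1`. Two bonds have to be made, C5-C4 and C8-N9, and no bond breaks. C4-N9, drawn as a triple bond, ends as a double bond, as does C5-N6, and C8 stays attached to N6. In `[CH:5]#[N+:6][CH2-:8]` the methylene end C8 carries the formal negative charge, N6 carries the formal positive one, and C5 is joined to N6 by a triple bond. The other molecule, `COC[C:4]#[N:9]`, offers C4 and N9, with a methoxymethyl group on C4. We can trace the new ring with a finger: C5 to C4, C4 to N9, N9 to C8, C8 to N6, and N6 back to C5. The product `COCC1=NCN=C1` is drawn with a five-membered ring.

Four further members share all of this, with the same methoxymethyl partner each time. What varies is the group on C5, an atom of the new C5-C4 bond itself. Ethyl stands there in `[CH2-:8][N+:6]#[C:5]CC`, 4-fluorophenyl in `[CH2-:8][N+:6]#[C:5]c1ccc(F)cc1`, methyl in `[CH2-:8][N+:6]#[C:5]C` and phenyl in `[CH2-:8][N+:6]#[C:5]c1ccccc1`. Ethyl and methyl are joined to C5 through a saturated carbon. Phenyl and 4-fluorophenyl are joined to C5 through a carbon of a benzene ring, and those two differ by one fluorine, on the ring carbon opposite the point of attachment. The hydrogen member carries no carbon group on C5. That gives us three groups on the board.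

How high is the barrier in each member, and do the barriers sort by these groups? Which other quantity changes from member to member alongside them? A word on the energies we are about to write up: what follows is electronic energy at ωB97M-V/def2-TZVP on geometries from B3LYP-D3(BJ)/def2-SVP in the gas phase wherever nothing else is named, with each barrier counted from the separated molecules.

Across the five members the climb comes out, in rising order of the barrier in electronic energy above the separated molecules at ωB97M-V/def2-TZVP//B3LYP-D3(BJ)/def2-SVP in the gas phase: the ethyl member, 4.8 kcal/mol, and the phenyl member, 5.0 kcal/mol, and the methyl member, 5.1 kcal/mol, and the 4-fluorophenyl member, 5.3 kcal/mol, and the hydrogen member, 5.8 kcal/mol, about the same. We note beside it a range of 1.1 kcal/mol between the lowest and the highest value of the barrier in electronic energy above the separated molecules at ωB97M-V/def2-TZVP//B3LYP-D3(BJ)/def2-SVP in the gas phase in the series.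

We take the other quantities one at a time, and the reaction energy comes next. For the closing of the ring, in rising order of the reaction energy in electronic energy between the separate, relaxed molecules of the two sides at ωB97M-V/def2-TZVP//B3LYP-D3(BJ)/def2-SVP in the gas phase: the methyl member, -67.7 kcal/mol, and the ethyl member, -67.3 kcal/mol, about the same; the phenyl member, -66.2 kcal/mol, and the 4-fluorophenyl member, -66.0 kcal/mol, and the hydrogen member, -65.3 kcal/mol, about the same.

Now the geometry at the saddle point. How far apart are C8 and N9 there? In the optimised structures, in rising order of the length of C8-N9 at the transition state: the 4-fluorophenyl member, 2.32 Å, and the hydrogen member, 2.33 Å, and the phenyl member, 2.33 Å, about the same; the ethyl member, 2.41 Å, and the methyl member, 2.41 Å, about the same. And C5-C4? The calculation has C5-C4 measuring 2.23 Å at the transition state of the hydrogen member and C5-C4 measuring 2.24 Å at the transition state of the ethyl member. Alongside these we write C5-C4 measuring 2.28 Å at the transition state of the 4-fluorophenyl member, C5-C4 measuring 2.24 Å at the transition state of the methyl member and C5-C4 measuring 2.27 Å at the transition state of the phenyl member.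

We turn to bond orders, where the bond orders are of Wiberg's kind, in the IAO basis, at B3LYP-D3(BJ)/def2-SVP. How far has each new bond come at the saddle point? We start with the member we began with: C5-C4 stands at 26% of its change in bond order at the transition state of the hydrogen member, and C8-N9 stands at 22% of its change in bond order. Put in one line, at the transition state of the hydrogen member, C5-C4 and C8-N9 are about equally far along.

The fluorine-bearing ring comes next: C5-C4 stands at 27% of its change in bond order at the transition state of the 4-fluorophenyl member, and C8-N9 stands at 22% of its change in bond order. On the board, C5-C4 and C8-N9 are about equally far along at the transition state of the 4-fluorophenyl member.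

The column continues with the same two bonds: C5-C4 stands at 27% of its change in bond order at the transition state of the ethyl member, and C8-N9 stands at 20% of its change in bond order. Next, C5-C4 stands at 27% of its change in bond order at the transition state of the methyl member, and C8-N9 stands at 20% of its change in bond order. The column closes with C5-C4 stands at 27% of its change in bond order at the transition state of the phenyl member, and C8-N9 stands at 22% of its change in bond order.

Where does the saddle point stand on the path as a whole? The transition state is early in all five members.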